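In `COC(=O)[c:7]1nc[cH:4][n:5][n:2]1.CC[C:8]#[CH:6]>>CC[c:8]1[cH:4]cn[c:7](C(=O)OC)[cH:6]1.[N:5]#[N:2]`, a methyl ester group sits on C7 of the six-membered ring, a carbon bonded to N2 and to the ring's third nitrogen, and a hydrogen sits on C4, next to N5; on the alkyne, an ethyl group sits on C8 and a hydrogen on C6. The step drawn here, read from left to right, is a Diels-Alder reaction of a triazine or pyridazine with an alkyne in which dinitrogen leaves in the same kinetic step. From the saddle point the path followed at this level leads down to the aromatic ring and dinitrogen and passes the bicyclic adduct's geometry without stopping at a minimum. The ring-bearing reactant is a triazine whose three ring nitrogens include the adjacent pair N2 and N5. The other reactant is a terminal alkyne of four carbons, with C6 and C8 joined by a triple bond. On the product side stand a pyridine and dinitrogen. Two new carbon-carbon bonds appear there: C7-C6 forms and C4-C8 forms. C7-N2 breaks and N5-C4 breaks, which releases N2 and N5 from the ring as the dinitrogen molecule, in which these two atoms share a triple bond; the C6-C8 triple bond becomes an aromatic ring bond. The six-membered ring of the pyridine consists of C7, C6, C8, C4, one unlabelled carbon and the one remaining nitrogen. In that ring, C6 lies between the carbon with the ester group and the carbon with the ethyl group. The two levels differ in how the energy is computed, not in the structures: the geometries are those of B3LYP-D3(BJ)/def2-SVP; electronic energies in the gas phase are used throughout; by reaction energy is meant the difference between the separate, relaxed molecules of the two sides. At M06-2X/def2-TZVP this step's reaction energy is -105.0 kcal/mol; at ωB97M-V/def2-TZVP it is -106.2 kcal/mol; the shift is -1.2 kcal/mol. For this class (156 counted steps), the median shift is -1.3 kcal/mol, with eight of ten between -2.0 kcal/mol and -0.8 kcal/mol; this step is among those counted and lies inside that span. On a further step of the class, the class's rule gives that step's reaction energy at ωB97M-V/def2-TZVP as the one at M06-2X/def2-TZVP less 1.3 kcal/mol, allowing 0.7 kcal/mol, as far as that span reaches from the median; the margin is on the shift between the two levels alone, not on how accurate either level is. Applied to this step, the rule turns -105.0 kcal/mol into -106.3 kcal/mol (less 1.3 kcal/mol); at ωB97M-V/def2-TZVP the calculation gives -106.2 kcal/mol, 0.1 kcal/mol away, inside the margin.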